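Notes to self, one step: `CC(=O)N(C)C[CH2:9][C:6](=O)[N:3]=[N+:8]=[N-:4]>>CC(=O)N(C)C[CH2:9][N:3]=[C:6]=O.[N:8]#[N:4]`.

The forecaster thought of one motion on seeing these structures: the alkyl group on C9 should slide from C6 to N3 while N8 and N4 would leave as dinitrogen. Reading the drawing, C6 is the carbonyl carbon, bonded to C9 and to N3, and N3 carries N8 with the terminal N4 beyond it. C9-N3 forms, while C9-C6 and N3-N8 break. C6-N3 rises to a double bond, and N8-N4 ends as the triple bond of dinitrogen.

The step drawn here, read from left to right, is a Curtius rearrangement.

The forecaster judged the amide group at the far end of the chain to be a spectator. For the barrier, the forecaster reasoned that the strongly favourable loss of dinitrogen would help and that the carbonyl oxygen would ease the electron deficiency growing at C6. It also reasoned that a primary alkyl group with no special donor should bring no special help. It guessed one firm figure for the barrier from these points.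

The geometry came next. The forecaster reasoned that nitrogen loss should lead, so N3-N8 should already be stretched at the transition state. It expected C9-C6 to be moderately elongated, with the alkyl group sliding toward N3 and still attached. It reasoned that a strongly exothermic reaction should place the transition state before the midpoint in the migrating bond. It expected real progress in the leaving bond as well. The forecaster concluded that the transition state would be central.

Now the calculation. Unless something else is named, an energy here is an electronic energy with zero-point energy at ωB97M-V/def2-TZVP on geometries from B3LYP-D3(BJ)/def2-SVP in the gas phase, and a barrier is counted from the reactant at its lowest located minimum. First, how high is the climb? The calculation gives a barrier in electronic energy with zero-point energy above the reactant at its lowest located minimum at ωB97M-V/def2-TZVP//B3LYP-D3(BJ)/def2-SVP in the gas phase that comes to 25.7 kcal/mol. The blind forecast of 27.0 kcal/mol for the barrier in electronic energy with zero-point energy above the reactant at its lowest located minimum at ωB97M-V/def2-TZVP//B3LYP-D3(BJ)/def2-SVP in the gas phase came out 1.3 kcal/mol too high, which counts as a hit. Over the whole step, the energy change comes to a -54.7 kcal/mol reaction energy in electronic energy with zero-point energy between the separate, relaxed molecules of the two sides at ωB97M-V/def2-TZVP//B3LYP-D3(BJ)/def2-SVP in the gas phase.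

On to the bonds, taking the migrating one to begin with. The path takes it from a C9-C6 distance of 1.50 Å at the reactant end of the path to a C9-C6 distance of 1.58 Å at the transition state. The forecast of 1.95 Å for C9-C6 came out 0.37 Å too long. The leaving bond runs from an N3-N8 distance of 1.24 Å at the reactant end of the path to an N3-N8 distance of 1.82 Å at the transition state. The forecast of 1.85 Å for N3-N8 came out 0.03 Å too long, which counts as a hit. The new bond has a C9-N3 distance of 2.17 Å, then a C9-N3 distance of 1.44 Å at the product end of the path.

How far has each bond come? Bond orders are Wiberg bond orders in the IAO basis and charges are IAO charges, at B3LYP-D3(BJ)/def2-SVP. The three bonds that form or break carry a bond order of 0.16 for C9-N3 at the transition state, a bond order of 0.79 for C9-C6 and a bond order of 0.46 for N3-N8. The other two bonds carry a bond order of 1.46 for C6-N3 and a bond order of 2.88 for N8-N4. The departing nitrogen N8 holds 0.36 e on N8 at the reactant end of the path and 0.14 e on N8 at the transition state. The path has a single stage. In sequence, along the path N3-N8 changes before C9-C6. C9-N3 has made 15% of its change in bond order at the transition state, and C9-C6 has made 20% of its change in bond order. N3-N8 has made 68% of its change in bond order, and the three forming and breaking bonds have made 35% of their change in bond order on average. The blind forecast that the transition state would be central does not hold: the transition state is early.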